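Start with the bonds in `Clc1cccc([C:5](=[S:9])[O:7][c:3]2ccccc2)c1>>Clc1cccc([C:5]([S:9][c:3]2ccccc2)=[O:7])c1`: C3-S9 has to form and C3-O7 has to break. As drawn, from left to right, this step is a 1,3 shift of an aryl group from oxygen to sulfur in O-aryl thiono compounds. What sits around these atoms? C3 is a ring carbon of the phenyl group, and on the left of the arrow it is bonded to O7. O7 is joined to C5, and C5 carries S9 and a chlorophenyl ring. So the phenyl group travels between two atoms that both stand on C5. The drawing changes in a second place too: O7-C5 rises to a double bond, and C5-S9 drops to a single bond.

What do you need to ask now? How long are the two bonds to C3 at the transition state? Has one of them come further than the other? How is charge shared out between oxygen and sulfur on the way there? And how high is the climb?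

Take the lengths. The reactant has C3-O7 at 1.39 Å at the reactant end of the path. At the saddle point the calculation finds 2.29 Å for C3-S9 and 1.88 Å for C3-O7 at the transition state. The product has C3-S9 at 1.78 Å at the product end of the path.

A word on terms: by bond order is meant the Wiberg bond order in the IAO basis, by charge the IAO charge, at B3LYP-D3(BJ)/def2-SVP. How far has each bond come? C3-O7 has made 55% of its change in bond order at the transition state, and C3-S9 has made 52% of its change in bond order. At the transition state, C3-O7 and C3-S9 are about equally far along. The saddle point also has a synchronicity of 0.97 at the transition state. Around C5, you see a bond order of 1.45 for O7-C5 at the transition state and a bond order of 1.35 for C5-S9. Where on the path are you, then? The transition state is central, and the path has a single stage.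

What about the charges? Put the oxygen's two values side by side: a charge of -0.28 e on O7 at the reactant end of the path and a charge of -0.37 e on O7 at the transition state. For the sulfur, you have a charge of -0.14 e on S9 at the reactant end of the path and a charge of -0.04 e on S9 at the transition state.

Now the climb. Note the convention: here the level is ωB97M-V/def2-TZVP//B3LYP-D3(BJ)/def2-SVP in the gas phase, energies are told in electronic energy and a barrier is measured from the reactant at its lowest located minimum, save where something else is named. The calculation gives a 43.6 kcal/mol barrier at ωB97M-V/def2-TZVP//B3LYP-D3(BJ)/def2-SVP in the gas phase, in electronic energy, above the reactant at its lowest located minimum. And where does the step end? For the whole step you have a -10.9 kcal/mol reaction energy at ωB97M-V/def2-TZVP//B3LYP-D3(BJ)/def2-SVP in the gas phase, in electronic energy, between the reactant and the product, each at its lowest located minimum.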